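`C[c:5]1[n:7][n:3](-c2ccc([N+](=O)[O-])cc2)[c:4](=O)[o:2]1`

Groups as drawn: C5 carries a methyl group, N3 carries a para-nitrophenyl group, and C4 carries a carbonyl oxygen outside the ring. The reaction as drawn: `C[c:5]1[n:7][n:3](-c2ccc([N+](=O)[O-])cc2)[c:4](=O)[o:2]1>>C[C:5]#[N+:7][N-:3]c1ccc([N+](=O)[O-])cc1.O=[C:4]=[O:2]`. The step drawn here, read from left to right, is a loss of carbon dioxide from a 1,3,4-oxadiazol-2(3H)-one to a nitrile imine.

The starting molecule has one five-membered ring, and going round it the atoms are C5, N7, N3, C4 and O2. Both ring carbons are bonded to O2, so O2 is the link between C5 and C4. On the other side of the ring, the two nitrogens are bonded to each other, with N7 attached to C5 and N3 attached to C4. The nitrophenyl ring is attached to the five-membered ring through N3 alone, and the nitro group on it is drawn the same on both sides of the arrow. The methyl group also stays on C5 throughout.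

Two ring bonds break in this step: C5-O2 and N3-C4. Breaking both opens the ring and releases C4, O2 and the carbonyl oxygen as one small molecule. In the same step, C4-O2 rises to a double bond, which gives C4 two double bonds to oxygen. C5-N7 rises to a triple bond. The nitrogen-nitrogen link survives as a single bond. What is new in the open-chain product is the C5-N7 triple bond, a formal positive charge on N7 and a formal negative charge on N3.

Counted from the reactant at its lowest located minimum; in this class one molecule passes through the saddle point; all at B3LYP-D3(BJ)/def2-SVP in the gas phase, the geometries and harmonic frequencies too. The energy that vibrations keep at absolute zero, the zero-point energy, differs between starting point and saddle point: that difference is added. 52.9 kcal/mol in electronic energy, 49.3 kcal/mol with zero-point energy: a correction of -3.6 kcal/mol. In the 83 reactions counted for this class the median correction is -3.3 kcal/mol, four in five from -3.6 kcal/mol to -3.0 kcal/mol. Taking 3.3 kcal/mol off the electronic barrier of each of these reactions gave the one with zero-point energy to within 0.3 kcal/mol in at least four cases in five: the margin to keep. Here: 49.6 kcal/mol with the median correction, 49.3 kcal/mol by the calculation: 0.3 kcal/mol apart, inside the margin.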